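Let us start at the reactant end, with the two partners lying side by side and every bond still as drawn. On the left of the board we have `CC[CH:8]=[N+:7]=[N-:9]`, a chain of three reacting atoms: the carbon C8, which carries the ethyl group, then N7 in the middle with its formal positive charge, then the terminal N9 with its formal negative charge. On the right we have `CS[CH:3]=[CH2:5]`, an alkene whose C3 carries the methylthio group and whose C5 is a plain methylene end.

Now the product, `CC[C@H:8]1[N:7]=[N:9][C@@H:3](SC)[CH2:5]1`. It is a ring of five atoms: C8, N7, N9, C3 and C5. Reading the two drawings against each other, two bonds form. C8-C5 is a new bond from the ethyl-bearing carbon to the methylene end. N9-C3 is a new bond from the terminal nitrogen to the sulfur-bearing carbon. Inside the partners, C8-N7 drops to a single bond and C5-C3 drops to a single bond. The formal charges on the two nitrogens are gone in the product, and both C8 and C3 have become stereocentres.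

That leaves us with questions which the drawings cannot settle. Where along the way does the transition state lie? How long are the two new bonds there, and how high is the energy? Does the path run through in one go, or does it pause somewhere? And what do the two new bonds look like on the product side of the summit?

We need some conventions on the board. For everything that has to do with energies, the level is B3LYP-D3(BJ)/def2-SVP in the gas phase and the energies are given in electronic energy, unless something else is named; a barrier is counted from the complex of the two partners. For the electronic bookkeeping, charges are IAO charges and bond orders are Wiberg bond orders in the IAO basis.

We walk from the reactant end toward the product and stop at the top, where the five reacting atoms make up the ring of the saddle point. Our eyes go to the two gaps that have to close, one between the carbons and one between nitrogen and carbon. In the calculation, 36% into the stretch of the path in which the bonds change, the electronic energy at B3LYP-D3(BJ)/def2-SVP in the gas phase stands at 14.4 kcal/mol above the complex of the two partners; C8-C5 is 2.18 Å long (bond order 0.37), N9-C3 is 2.40 Å long (0.26). As for the place of the summit, judged by how far the bond changes have come, the transition state is early.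

The height of this climb we can write down at two levels, side by side. The optimised geometries yield a barrier in electronic energy above the complex of the two partners at B3LYP-D3(BJ)/def2-SVP in the gas phase that comes to 14.4 kcal/mol. A single-point energy on these geometries yields a barrier in electronic energy above the complex of the two partners at ωB97M-V/def2-TZVP//B3LYP-D3(BJ)/def2-SVP in the gas phase that comes to 16.8 kcal/mol.

What about the shape of the route as a whole? Over its course, the path has a single stage.

Next we ask each new bond separately where it passes the midpoint of its own change. For the carbon-carbon contact, C8-C5 reaches half of its change at 43% of the stretch of the path in which the bonds change. For the nitrogen-carbon contact, N9-C3 reaches half of its change at 54% of that stretch.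

Finally we move on past the summit, toward the closed ring, and look at the same two distances and the energy once again: 75% into the stretch of the path in which the bonds change, the electronic energy at B3LYP-D3(BJ)/def2-SVP in the gas phase stands at 8.2 kcal/mol below the complex of the two partners; C8-C5 is 1.67 Å long (bond order 0.90), N9-C3 is 2.01 Å long (0.68).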